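What stands on the reacting atoms? In `Br/[CH:3]=[CH:2]/[CH:9]=[CH2:5]` a bromine stands on C3, at one end of the four-carbon chain, and C5 at the other end is a bare methylene end. In `Fc1ccc([CH:4]=[O:7])cc1` the fluorophenyl ring stands on C4, and C4 is double-bonded to O7.

Two new bonds must join these molecules, and the drawing leaves open which atoms they join. One way is `Br/[CH:3]=[CH:2]/[CH:9]=[CH2:5].Fc1ccc([CH:4]=[O:7])cc1>>Fc1ccc([C@@H:4]2[C@@H:3](Br)[CH:2]=[CH:9][CH2:5][O:7]2)cc1`: C3-C4 forms and C5-O7 forms, and the carbon with the bromine ends up next to the carbon with the ring. This pairing goes by the name ortho. The other way is `Br/[CH:3]=[CH:2]/[CH:9]=[CH2:5].Fc1ccc([CH:4]=[O:7])cc1>>Fc1ccc([C@H:4]2[CH2:5][CH:9]=[CH:2][C@@H:3](Br)[O:7]2)cc1`: C5-C4 forms and C3-O7 forms, and the carbon with the bromine ends up bonded to the oxygen. This pairing goes by the name meta. Each pairing comes in an endo and an exo form, which gives four paths: exo ortho, endo ortho, endo meta and exo meta.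

What changes beyond the new bonds? On every path C4-O7 drops to a single bond, C3-C2 drops to a single bond, C9-C5 drops to a single bond, and C2-C9 rises to a double bond. At the transition state of each path the reacting atoms form a ring of six atoms.

What should such structures lead one to look for? The forecaster reasoned that the bromine on C3 would donate weakly into the chain and leave the largest frontier density on C5. It reasoned that C4 would be the electron-poor site of the carbonyl group, so that C5-C4 should be the matched pairing. The forecaster expected that the ortho paths would suffer from a C3-C4 bond between two substituted centres. It expected that both meta paths would lie well below both ortho paths. The forecaster argued that a small secondary stabilization should put endo slightly below exo in each pair. The forecaster expected that the exo ortho path would have the highest barrier of the four.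

Unless the sentence names something else, read every energy as electronic energy at ωB97M-V/def2-TZVP on geometries from B3LYP-D3(BJ)/def2-SVP in the gas phase and every barrier as measured from the separated molecules. The blind forecast that the barriers would rise in the order the endo meta path, the exo meta path, the endo ortho path and the exo ortho path does not hold: in rising order of the barrier in electronic energy above the separated molecules at ωB97M-V/def2-TZVP//B3LYP-D3(BJ)/def2-SVP in the gas phase: the endo meta path, 25.4 kcal/mol, and the endo ortho path, 25.4 kcal/mol, about the same; the exo meta path, 27.4 kcal/mol, and the exo ortho path, 27.6 kcal/mol, about the same.

Those barriers leave a further question open: how far have the bonds come at each transition state? By bond order is meant the Wiberg bond order in the IAO basis, at B3LYP-D3(BJ)/def2-SVP. Take the ortho pairing: C3-C4 has made 40% of its change in bond order at the transition state of the exo ortho path, and C5-O7 has made 48% of its change in bond order. In the endo form, C3-C4 has made 41% of its change in bond order at the transition state of the endo ortho path, and C5-O7 has made 48% of its change in bond order. Turning to the meta pairing, C5-C4 has made 49% of its change in bond order at the transition state of the endo meta path, and C3-O7 has made 36% of its change in bond order. In the exo form, C5-C4 has made 48% of its change in bond order at the transition state of the exo meta path, and C3-O7 has made 38% of its change in bond order.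

Where on the path does each saddle point stand? The transition state is central in all four paths. And how evenly do the two forming bonds advance? The ortho pair shows a synchronicity of 0.91 at the transition state of the exo ortho path and a synchronicity of 0.92 at the transition state of the endo ortho path. The meta pair shows a synchronicity of 0.85 at the transition state of the endo meta path and a synchronicity of 0.88 at the transition state of the exo meta path.

What can be said of the two endo paths side by side? The barrier in electronic energy above the separated molecules at ωB97M-V/def2-TZVP//B3LYP-D3(BJ)/def2-SVP in the gas phase of the endo ortho path and that of the endo meta path lie 0.0 kcal/mol apart, which counts as about the same. The endo meta path and the endo ortho path lie too close to name a winner. Does the exo form of the meta pairing stand apart from its endo form? The barrier in electronic energy above the separated molecules at ωB97M-V/def2-TZVP//B3LYP-D3(BJ)/def2-SVP in the gas phase of the exo meta path lies 2.0 kcal/mol above that of the endo meta path. And the exo ortho path beside the endo meta path? The barrier in electronic energy above the separated molecules at ωB97M-V/def2-TZVP//B3LYP-D3(BJ)/def2-SVP in the gas phase of the endo meta path lies 2.2 kcal/mol below that of the exo ortho path. Across the four paths the calculation shows a range of 2.2 kcal/mol between the lowest and the highest value of the barrier in electronic energy above the separated molecules at ωB97M-V/def2-TZVP//B3LYP-D3(BJ)/def2-SVP in the gas phase in the series.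

The same geometries carry energies of their own, and a sceptic reads those as well. One of them is a barrier of 21.8 kcal/mol in electronic energy above the separated molecules at B3LYP-D3(BJ)/def2-SVP in the gas phase on the exo ortho path. Beside it stands a barrier of 20.0 kcal/mol in electronic energy above the separated molecules at B3LYP-D3(BJ)/def2-SVP in the gas phase on the endo ortho path. Next comes a barrier of 21.2 kcal/mol in electronic energy above the separated molecules at B3LYP-D3(BJ)/def2-SVP in the gas phase on the endo meta path. Then comes a barrier of 23.0 kcal/mol in electronic energy above the separated molecules at B3LYP-D3(BJ)/def2-SVP in the gas phase on the exo meta path.

What about the products themselves? In rising order of the reaction energy in electronic energy between the separate, relaxed molecules of the two sides at ωB97M-V/def2-TZVP//B3LYP-D3(BJ)/def2-SVP in the gas phase: the exo meta path, -29.0 kcal/mol; the endo meta path, -25.9 kcal/mol; the exo ortho path, -24.8 kcal/mol, and the endo ortho path, -24.3 kcal/mol, about the same. Does the reaction energy go along with the barrier here?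

Among the four paths, in two of the three pairs that differ in both, the lower barrier in electronic energy above the separated molecules at ωB97M-V/def2-TZVP//B3LYP-D3(BJ)/def2-SVP in the gas phase goes with the higher reaction energy between the separate, relaxed molecules of the two sides, in the other one with the lower: the two do not go one way together; in one further pair the barrier differs though the reaction energy does not.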